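`O=C[C:9]#[N+:2][S-:3].C[C:8]1=[CH:1]CCCC1=O`

Which bonds have to be made and which broken between C9, N2 and S3 on one side and C8 and C1 on the other? Read them off the step: `O=C[C:9]#[N+:2][S-:3].C[C:8]1=[CH:1]CCCC1=O>>C[C@@:8]12C(=O)CCC[C@@H:1]1[S:3][N:2]=[C:9]2C=O`. The step drawn here, read from left to right, is a 1,3-dipolar cycloaddition of a nitrile sulfide to an alkene.

Two bonds are new on the product side, C9-C8 and S3-C1. And what is gone? No atom leaves its partner: C9-N2 drops from a triple to a double bond, and C8-C1 drops to a single bond. Now take the molecules one at a time. The nitrile sulfide is a chain of C9, N2 and S3, with a formal plus charge on N2, a formal minus charge on S3 and a formyl group on C9. The alkene is a six-membered ring ketone: C8 carries a methyl group and is bonded to the carbonyl carbon, while C1 carries one hydrogen and is bonded to a ring methylene carbon. The product has no formal charges. It holds a five-membered ring of C8, C1, S3, N2 and C9, fused to the six-membered ketone ring along C8-C1. What does C8 hold in the product? Four carbons: the methyl carbon, the carbonyl carbon, C1 and C9. C1 holds S3, C8, its methylene neighbour and its hydrogen, and the drawing fixes the configuration at both atoms.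

A reaction energy is the difference between the separate, relaxed molecules of the two sides; the comparison is of electronic energies in the gas phase; both levels are run on one set of geometries, from B3LYP-D3(BJ)/def2-SVP. For this step the calculation gives a reaction energy of -47.3 kcal/mol at M06-2X/def2-TZVP and of -53.5 kcal/mol at ωB97M-V/def2-TZVP: a shift of -6.2 kcal/mol. For this class (792 counted steps), the shift has its median at -6.0 kcal/mol; -6.6 kcal/mol to -5.3 kcal/mol holds eight of ten; this step is among those counted and lies inside that span. For a further step in this class, take 6.0 kcal/mol off the value at M06-2X/def2-TZVP, and the result estimates its reaction energy at ωB97M-V/def2-TZVP, usually to within 0.7 kcal/mol, that span's farthest reach from its median; the margin is on the shift between the two levels alone, not on how accurate either level is. Worked on this step, -47.3 kcal/mol less 6.0 kcal/mol makes -53.3 kcal/mol; the value computed at ωB97M-V/def2-TZVP is -53.5 kcal/mol; the difference, 0.2 kcal/mol, is inside the margin.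

How often such an estimate holds was counted on some computed cases of the class; for further cases it may hold less often.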